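Start with what stands on the board: `[C@H](c1sccc1)(C(=O)NC1CCCCC1)N(c1cc(ccc1)C(F)(F)F)C(=O)[C:4]#[CH:9].Fc1ccc(cc1)C[N:2]=[N+:5]=[N-:3]>>[n:5]1[n:3][cH:9][c:4]([n:2]1Cc1ccc(F)cc1)C(N(c1cccc(c1)C(F)(F)F)[C@H](C(NC1CCCCC1)=O)c1cccs1)=O`. What do you see on the left? You see a terminal alkyne, with C9 carrying the hydrogen and C4 joined to the amide carbonyl. Beside it lies an azide, where N2 carries the fluorobenzyl group, N5 is the middle nitrogen and N3 is the terminal one. And on the right? C9-N3 and C4-N2 are new bonds, and the atoms C4, C9, N3, N5 and N2 make up a ring. The cyclohexyl amide, the thiophene ring and the trifluoromethyl group appear unchanged on both sides. In kind, the step is a cycloaddition of an azide to a terminal alkyne that gives the 1,5-triazole.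

Now suppose you had only this drawing. The forecaster was given the structures, the bonds that change, the method and the questions, and no number. How high should the barrier be? The forecaster thought the main costs would be the bending of the azide and the distortion of the alkyne. It reasoned that the amide carbonyl would polarise the alkyne and lower its acceptor orbital, which would offset part of those costs. It judged this orientation to be electronically less than ideal, since N2 would face C4 and not C9. It expected that mismatch to add some of the cost back.

How long should the new bonds be at the saddle point? The forecaster expected an unsymmetrical transition state with the bond from N3 to C9 ahead of C4-N2. It thought the terminal nitrogen N3 would be the easier one to bring up to C9. The forecaster concluded with one figure for the barrier and one length for each new bond.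

Now to the calculation. The geometries and energies come from OrbMol v2, a neural network potential. The potential mimics ωB97M-V with def2-TZVPD. Geometries and energies both include a correction from a small network taught on like steps at the potential's target DFT level. Counting starts at the complex of both partners, in gas-phase electronic energy.

How far down does the product lie? The computation gives a reaction energy that comes to -71.9 kcal/mol from one end of the path to the other. And the climb to the transition state? Here you meet a barrier that comes to 21.0 kcal/mol. The blind guess of 21.0 kcal/mol for the barrier turned out right to the printed digit. The barrier counts from a single arrangement and conformer of the partners, and a lower one is not ruled out.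

What do the bonds look like at that point? Wiberg bond orders and charges are from GFN2-xTB. The new bonds show C9-N3 with a bond order of 0.32 at the saddle point and C4-N2 with a bond order of 0.25. Within the old frameworks you find C9-C4 with a bond order of 2.52 and N5-N3 with a bond order of 2.08.

How long are the new bonds? For scale, the product has C9-N3 of length 1.35 Å at the end of the path and C4-N2 measuring 1.36 Å at the path's product end. At the transition state, the optimised structure has a C9-N3 distance of 2.08 Å in the transition structure. The guess of 2.00 Å for C9-N3 was 0.08 Å too short. The other new bond has C4-N2 at 2.14 Å at the saddle. The forecast of 2.25 Å for C4-N2 proved 0.11 Å too long.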